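The bonds to be made and broken are those of the step `C=[CH:7][N:2](C)C.[H]/[N:8]=[CH:1]/N>>C=[CH:7][NH:8][CH:1](N)[N:2](C)C`: N2-C1 and C7-N8 form, and N2-C7 breaks. The steps of its class are taken from two public data sets and computed anew: those in which the same pattern of bonds between the same elements forms, breaks and changes in order. One reactant, `C=[CH:7][N:2](C)C`, is an enamine: N2 carries two methyl groups and is bonded to C7, and C7 bears one hydrogen and the double bond to the methylene end. The other reactant, `[H]/[N:8]=[CH:1]/N`, is formamidine: C1 bears one hydrogen and an amino group and is joined by a double bond to N8, which bears one hydrogen. The methyl groups, the amino group and the methylene end stand on none of the bonds that change. The two molecules meet at four atoms: N2 and C7 from the enamine, C1 and N8 from formamidine. As drawn, N2-C7 is a single bond and C1-N8 a double bond, and the ends of the one are joined across the ends of the other, N2 to C1 and C7 to N8. C1-N8 drops to a single bond. At the saddle point the reacting atoms form a ring of four atoms: N2, C1, N8 and C7. Each hydrogen stays on the atom that bears it in the reactants, and neither the reactants nor the product carry a formal charge as drawn. In the product, `C=[CH:7][NH:8][CH:1](N)[N:2](C)C`, C1 bears three nitrogen atoms and its hydrogen, one of these nitrogens being N2 with its two methyl groups, and N8 bears the vinyl group through C7 as well as C1 and its hydrogen. Barriers from the separated molecules, in electronic energy, in the gas phase, on geometries optimised at B3LYP-D3(BJ)/def2-SVP. This step's barrier reads 66.5 kcal/mol at B3LYP/def2-SVP and 59.2 kcal/mol at B3LYP-D3(BJ)/def2-SVP, a move by -7.3 kcal/mol. That move has a median of -6.7 kcal/mol in its class (106 steps computed alike) and runs from -8.1 kcal/mol to -5.1 kcal/mol in eight of ten: this step lies inside that span. Add the class's median to a barrier at B3LYP/def2-SVP: in eight of ten or more of these steps the sum lay within 1.6 kcal/mol of the barrier at B3LYP-D3(BJ)/def2-SVP; on a next step of the class allow for as much. This step's own sum, 59.8 kcal/mol, misses its barrier at B3LYP-D3(BJ)/def2-SVP by 0.6 kcal/mol: within the allowance; without the median added the miss is 7.3 kcal/mol; this step is itself among the 106 steps counted.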